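What sits at the reacting atoms of `[CH:6]#[CH:9].Fc1ccccc1[S:8][OH:5]>>Fc1ccccc1[S@:8]([CH:9]=[CH2:6])=[O:5]`? In the sulfenic acid, S8 carries a benzene ring and is singly bonded to O5, which bears H5. Fluorine stands on the ring carbon next to the one that holds S8. In the other partner, ethyne, C6 and C9 share a triple bond, and each bears one hydrogen and no other substituent. As drawn, from left to right, this step is a syn addition of a sulfenic acid to an alkyne over five centres, giving the vinyl sulfoxide.

Which bonds change, and between which atoms? C6-H5 forms and O5-H5 breaks, which takes the hydrogen from oxygen to carbon. C9-S8 forms, which joins sulfur to the other alkyne carbon. C6-C9 drops to a double bond.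

What is new in the product? In `Fc1ccccc1[S@:8]([CH:9]=[CH2:6])=[O:5]`, S8 bears the vinyl group through C9, and its bond to O5 is drawn double. S8 is drawn as a stereocentre. C6 is now a methylene end, with the former H5 as its second hydrogen.

Electronic energies in the gas phase, barriers from the separated molecules; both levels on geometries from B3LYP-D3(BJ)/def2-SVP. 7.7 kcal/mol at B3LYP-D3(BJ)/def2-SVP, 9.0 kcal/mol at B3LYP-D3(BJ)/def2-TZVP: this step's barrier moves by +1.3 kcal/mol between the two. In its class 338 steps are computed alike, median move +1.7 kcal/mol; the middle eight tenths reach from +1.2 kcal/mol to +2.8 kcal/mol: this step lies inside that span. The class's median added to the barrier at B3LYP-D3(BJ)/def2-SVP estimates the barrier at B3LYP-D3(BJ)/def2-TZVP for a next step computed alike, 1.1 kcal/mol being the allowance: in the class itself that held for eight of ten or more of the steps. With no median added, this step's two barriers, 7.7 kcal/mol and 9.0 kcal/mol, are 1.3 kcal/mol apart; after the median is added the sum, 9.4 kcal/mol, stands 0.4 kcal/mol away, within the allowance. This step is itself among the 338 steps counted.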